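Notes to self on the loss of dihydrogen from `O=[CH:8][C@@H:6]1C[C@@H]1O`. Start with what sits where. C8 is the aldehyde carbon: it carries the carbonyl oxygen, H8, and the bond to C6. C6 is a ring carbon of the cyclopropane and carries H6. Its two ring neighbours are a methylene carbon and the carbon with the hydroxyl group. The hydroxyl group and the rest of the ring appear unchanged on both sides of `O=[CH:8][C@@H:6]1C[C@@H]1O>>[H][H].O=[C:8]=[C:6]1C[C@@H]1O`.

Reading the bonds off the drawing: C6-H6 breaks, C8-H8 breaks, and H6-H8 forms, which gives `[H][H]`. C6-C8 rises to a double bond, so what remains is `O=[C:8]=[C:6]1C[C@@H]1O`, a ketene whose terminal carbon is part of the three-membered ring. The two hydrogens leave from neighbouring carbons. At the saddle point the reacting atoms H6, C6, C8 and H8 form a ring of four atoms.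

What is open: how high is the barrier for this step, and how far does the number differ from one level to another? The saddle point and the minima on both sides were optimised at B3LYP-D3(BJ)/def2-SVP; every other level is a single point on those geometries. Convention for the energies in these notes: barriers are counted from the minimum at the reactant end of the path; unless something else is named they are given in electronic energy, in the gas phase, at B3LYP-D3(BJ)/def2-SVP.

At the geometry's own level the step has a barrier of 91.8 kcal/mol in electronic energy above the minimum at the reactant end of the path at B3LYP-D3(BJ)/def2-SVP in the gas phase. For the energy between the two ends, the same level has a reaction energy in electronic energy between the minima at the two ends of the path at B3LYP-D3(BJ)/def2-SVP in the gas phase that comes to 43.4 kcal/mol.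

Next, the level with the same basis set. It yields a barrier of 92.3 kcal/mol in electronic energy above the minimum at the reactant end of the path at B3LYP/def2-SVP//B3LYP-D3(BJ)/def2-SVP in the gas phase. As for the shift, set against B3LYP-D3(BJ)/def2-SVP, B3LYP/def2-SVP//B3LYP-D3(BJ)/def2-SVP moves the barrier, counted from the minimum at the reactant end of the path, by 0.5 kcal/mol, which counts as about the same, both in electronic energy in the gas phase. Across the step this level has a reaction energy in electronic energy between the minima at the two ends of the path at B3LYP/def2-SVP//B3LYP-D3(BJ)/def2-SVP in the gas phase that comes to 42.5 kcal/mol.

Now the two levels with the other basis set. One of them returns a barrier of 97.8 kcal/mol in electronic energy above the minimum at the reactant end of the path at M06-2X/def2-TZVP//B3LYP-D3(BJ)/def2-SVP in the gas phase. Set against B3LYP-D3(BJ)/def2-SVP, M06-2X/def2-TZVP//B3LYP-D3(BJ)/def2-SVP raises the barrier, counted from the minimum at the reactant end of the path, by 6.0 kcal/mol, both in electronic energy in the gas phase. Alongside that stands a reaction energy in electronic energy between the minima at the two ends of the path at M06-2X/def2-TZVP//B3LYP-D3(BJ)/def2-SVP in the gas phase that comes to 43.6 kcal/mol.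

For the remaining level I note a barrier of 96.3 kcal/mol in electronic energy above the minimum at the reactant end of the path at ωB97M-V/def2-TZVP//B3LYP-D3(BJ)/def2-SVP in the gas phase. Its counterpart for the whole step is a reaction energy in electronic energy between the minima at the two ends of the path at ωB97M-V/def2-TZVP//B3LYP-D3(BJ)/def2-SVP in the gas phase that comes to 45.3 kcal/mol. On the shift, set against B3LYP-D3(BJ)/def2-SVP, ωB97M-V/def2-TZVP//B3LYP-D3(BJ)/def2-SVP raises the barrier, counted from the minimum at the reactant end of the path, by 4.5 kcal/mol, both in electronic energy in the gas phase.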